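`[O:2]=[CH2:1].[NH2+]=[C-:6][NH:9][CH3:3]`

The forecaster thought that N9 would shed both of its substituents in a single event. What do you have in front of you? Partner A is `[CH3:3][NH:9][C-:6]=[NH2+]`, which bears C3, C6, H9 and N9, and partner B is `[CH2:1]=[O:2]`, which bears C1 and O2. In partner A, N9 carries the methyl carbon C3 and the hydrogen H9, and it is joined to C6, which also bears a second nitrogen. C6 has a formal negative charge, and that second nitrogen has a formal positive charge. In partner B, C1 is double-bonded to O2. Look at the two products, `[CH3:3][CH2:1][OH:2]` and `[N:9]#[C:6]N`, and you can count the changes. Two bonds must form, C1-C3 and O2-H9, and two must break, C3-N9 and H9-N9. C1-O2 drops to a single bond, as does the bond from C6 to the second nitrogen, and C6 and N9 end up joined by a triple bond.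

What would such a step cost? The forecaster reasoned that moving a methyl group between two atoms is intrinsically expensive, far more so than moving a proton. It reasoned that the methyl migration would dominate the barrier. The forecaster expected the accompanying proton relay to bring the barrier below that of an uncatalysed alkyl shift.

What about the geometry at the top? The forecaster argued that the methyl group would have to be substantially detached from N9 before C1 could bond to it. C3-N9 should therefore be stretched well beyond a normal single bond. O2-H9 should be partly formed and still long, since the proton transfer was expected to lag slightly behind. The forecaster concluded that the advanced methyl motion and the incomplete proton transfer would balance, and that the transition state would be central overall.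

Now you can turn to the calculation. Energies are given in electronic energy at ωB97M-V/def2-TZVP//B3LYP-D3(BJ)/def2-SVP in the gas phase, unless something else is named, and a barrier is counted from the complex of the two partners. In the calculation, the path runs in one stage. Where does that path end? The step as a whole comes to a reaction energy of -28.9 kcal/mol in electronic energy between the minima at the two ends of the path at ωB97M-V/def2-TZVP//B3LYP-D3(BJ)/def2-SVP in the gas phase. And how high is the climb? With the saddle point and the minima on both sides kept as optimised at B3LYP-D3(BJ)/def2-SVP, the barrier in electronic energy above the complex of the two partners in the gas phase comes to 62.5 kcal/mol at B3LYP-D3(BJ)/def2-SVP, 70.5 kcal/mol at M06-2X/def2-TZVP and 73.1 kcal/mol at ωB97M-V/def2-TZVP. The blind forecast of 45.0 kcal/mol for the barrier in electronic energy above the complex of the two partners at ωB97M-V/def2-TZVP//B3LYP-D3(BJ)/def2-SVP in the gas phase lies 28.1 kcal/mol under the calculated value.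

Next, take the bond that holds the methyl group. The path starts from a C3-N9 distance of 1.45 Å at the reactant end of the path and arrives at a C3-N9 distance of 2.16 Å at the transition state. The forecast of 2.00 Å for C3-N9 is 0.16 Å shorter than the calculated value.

What about the bond that receives the proton? The path finishes with an O2-H9 distance of 0.97 Å at the product end of the path, and the saddle point itself has an O2-H9 distance of 1.42 Å at the transition state. The forecast of 1.30 Å for O2-H9 is 0.12 Å shorter than the calculated value.

Two bonds remain, and you should look at them as well. The N-H bond goes from an H9-N9 distance of 1.02 Å at the reactant end of the path to an H9-N9 distance of 1.09 Å at the transition state. The new carbon-carbon bond stands at a C1-C3 distance of 2.32 Å on its way to a C1-C3 distance of 1.53 Å at the product end of the path.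

Which way does charge move between the partners? The charges are IAO charges and the bond orders are of Wiberg's kind, in the IAO basis, at B3LYP-D3(BJ)/def2-SVP. The frontier orbitals come in here: the gap from the HOMO of partner B to the LUMO of partner A at B3LYP-D3(BJ)/def2-SVP, 8.6 eV, is larger than the gap from the HOMO of partner A to the LUMO of partner B at B3LYP-D3(BJ)/def2-SVP, 3.8 eV. At the saddle point, partner A has given up 0.19 e of charge at the transition state, and partner B has taken up 0.19 e of charge at the transition state.

How far has each bond come? Among the pair being made, the bond order of C1-C3 at the transition state, 0.36, is larger than that of O2-H9, 0.21. Among the pair being broken, the bond order of H9-N9 at the transition state, 0.67, is larger than that of C3-N9, 0.35. The carbon-oxygen bond of partner B has a bond order of 1.56 for C1-O2 at the transition state, and the bond that ends as a triple bond has a bond order of 2.19 for C6-N9.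

Put those on a common scale, and you get this. C3-N9 has made 65% of its change in bond order, and H9-N9 has made 24% of its change in bond order. C1-C3 has made 36% of its change in bond order, and O2-H9 has made 22% of its change in bond order. On the sequence of events, along the path C3-N9 changes before O2-H9. Over the whole set, the four forming and breaking bonds have made 37% of their change in bond order on average at the transition state. The step has a synchronicity of 0.74 at the transition state. The blind forecast that the transition state would be central does not hold: the saddle point is early.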